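A: We begin at the reactant end of the path, with every bond as drawn: `C=[C:9](N)[NH:7][C:5](N)=[C:1](C)C>>[H]/[N:7]=[C:5](/N)[C:1](C)(C)[C:9](=C)N`

B: What is joined to what on the left?

A: N7 carries a hydrogen and links C9 to C5. C9 bears an amino group and a methylene end. C5 bears a second amino group and is double-bonded to C1, and C1 holds two methyl groups.

B: And on the right?

A: C9 is now bonded to C1. N7 keeps its hydrogen and is double-bonded to C5. C5 keeps its amino group, and C1 now has four carbon neighbours: C5, C9 and the two methyl carbons.

B: Which bonds change, then?

A: C9-C1 forms and N7-C9 breaks, one bond of each kind. N7-C5 rises to a double bond and C5-C1 drops to a single bond. C9 takes its amino group and its methylene end along from N7 to C1. At the transition state the reacting atoms C9, N7, C5 and C1 form a ring of four atoms.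

B: That leaves the climb and the order of events open. What do the energies and bonds refer to?

A: For the energies, barriers are counted from the minimum at the reactant end of the path; unless something else is named they are given in electronic energy, in the gas phase, at B3LYP-D3(BJ)/def2-SVP. For the bonds, by bond order is meant the Wiberg bond order in the IAO basis. Watch C9-C1 and N7-C9 along the path. At 1% of the stretch of the path in which the bonds change the electronic energy at B3LYP-D3(BJ)/def2-SVP in the gas phase is 36.4 kcal/mol above the minimum at the reactant end of the path, with C9-C1 at 2.70 Å (bond order 0.02), N7-C9 at 1.47 Å (0.98).

B: Where does the transition state lie?

A: The transition state lies at 50% of the stretch of the path in which the bonds change. The calculation finds a barrier in electronic energy above the minimum at the reactant end of the path at B3LYP-D3(BJ)/def2-SVP in the gas phase that comes to 82.7 kcal/mol. Beside it stands a barrier in electronic energy above the minimum at the reactant end of the path at ωB97M-V/def2-TZVP//B3LYP-D3(BJ)/def2-SVP in the gas phase that comes to 85.8 kcal/mol.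

B: How far have the two bonds come there?

A: The two forming and breaking bonds have made 48% of their change in bond order at the transition state, on average: by that measure (under 40% early, over 60% late) it is central; where it lies on the way, in per cent of the stretch, is another measure.

B: Do the two bonds change together or one after the other?

A: Along the path N7-C9 changes before C9-C1. N7-C9 reaches half of its change at 40% of the stretch of the path in which the bonds change, and C9-C1 reaches half of its change at 63% of that stretch. The path runs in one stage.

B: And where do C9-C1 and N7-C9 stand at the close of that stretch?

A: At 100% of the stretch of the path in which the bonds change the electronic energy at B3LYP-D3(BJ)/def2-SVP in the gas phase is 24.2 kcal/mol above the minimum at the reactant end of the path, with C9-C1 at 1.72 Å (bond order 0.88), N7-C9 at 2.62 Å (0.02). The point at 100% of that stretch is not the path's end: its energy stands 31.6 kcal/mol above the minimum at the product end of the path. The reaction carries a -7.4 kcal/mol reaction energy in electronic energy between the minima at the two ends of the path at B3LYP-D3(BJ)/def2-SVP in the gas phase.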